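What sits on the reacting atoms, and what sits beside them? The drawn step has to answer that: `CC[C@]1(C(=O)OC)C[C@H:1]2[CH:6]=[CH:3][C@@H:9]1[C:4](=O)[O:5]2>>O=[C:4]=[O:5].CC[C@]1(C(=O)OC)C[CH:1]=[CH:6][CH:3]=[CH:9]1`. C1 carries the ring oxygen O5 and one hydrogen, and its other neighbours are a methylene group and the alkene carbon C6. C9 carries the carbonyl carbon C4 and one hydrogen, and its other neighbours are the alkene carbon C3 and a ring carbon that bears an ethyl group and a methyl ester group. Those six carbons make up a six-membered ring, and the pair C4 and O5 spans that ring from C9 to C1.

As drawn, from left to right, this step is a retro-Diels-Alder loss of carbon dioxide from the bicyclic adduct of a 2-pyrone and an alkene.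

What must change to get from left to right? As drawn, C9-C4 breaks and C1-O5 breaks. C9-C3 rises to a double bond, C6-C1 rises to a double bond, C3-C6 drops to a single bond, and O5-C4 rises to a double bond. C4, its carbonyl oxygen and O5 make up the carbon dioxide on the right, and the ring of six carbons remains with its ethyl and ester groups on one carbon.

What is still open? How high is the saddle point between these two sides, and how much does that figure depend on the level used? Where does the right side lie against the left at each level? The saddle point and the minima on both sides were optimised at B3LYP-D3(BJ)/def2-SVP, and every other level here is a single point on those geometries. Unless something else is named, an energy here is an electronic energy at B3LYP-D3(BJ)/def2-SVP in the gas phase, and a barrier is counted from the reactant at its lowest located minimum.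

Does the basis set count for this saddle point? Take the level that keeps the name of the geometry's own level and exchanges the basis set alone. For that exchange, in electronic energy in the gas phase, the change from B3LYP-D3(BJ)/def2-SVP to B3LYP-D3(BJ)/def2-TZVP//B3LYP-D3(BJ)/def2-SVP lowers the barrier, counted from the reactant at its lowest located minimum, by 2.6 kcal/mol. What of a level that differs from the geometry's own in two parts of its name at once? For such a case, in electronic energy in the gas phase, the change from B3LYP-D3(BJ)/def2-SVP to B3LYP/6-31G(d)//B3LYP-D3(BJ)/def2-SVP moves the barrier, counted from the reactant at its lowest located minimum, by 0.3 kcal/mol, which counts as about the same. That leaves the level built on another functional altogether. Here, in electronic energy in the gas phase, the change from B3LYP-D3(BJ)/def2-SVP to M06-2X/6-31G(d)//B3LYP-D3(BJ)/def2-SVP raises the barrier, counted from the reactant at its lowest located minimum, by 9.3 kcal/mol.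

A shift is a difference, and a difference leaves the barriers themselves open. What are they? The opening value is a barrier in electronic energy above the reactant at its lowest located minimum at B3LYP-D3(BJ)/def2-SVP in the gas phase that comes to 31.2 kcal/mol. Next in the same order stands a barrier in electronic energy above the reactant at its lowest located minimum at B3LYP-D3(BJ)/def2-TZVP//B3LYP-D3(BJ)/def2-SVP in the gas phase that comes to 28.6 kcal/mol. Then comes a barrier in electronic energy above the reactant at its lowest located minimum at B3LYP/6-31G(d)//B3LYP-D3(BJ)/def2-SVP in the gas phase that comes to 31.0 kcal/mol. The calculation closes this series with a barrier in electronic energy above the reactant at its lowest located minimum at M06-2X/6-31G(d)//B3LYP-D3(BJ)/def2-SVP in the gas phase that comes to 40.5 kcal/mol.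

And the other end of the path, where the two products have parted? The step has a reaction energy of -1.6 kcal/mol in electronic energy between the separate, relaxed molecules of the two sides at B3LYP-D3(BJ)/def2-SVP in the gas phase. Next in the same order stands a reaction energy of -8.0 kcal/mol in electronic energy between the separate, relaxed molecules of the two sides at B3LYP-D3(BJ)/def2-TZVP//B3LYP-D3(BJ)/def2-SVP in the gas phase. Then comes a reaction energy of -6.7 kcal/mol in electronic energy between the separate, relaxed molecules of the two sides at B3LYP/6-31G(d)//B3LYP-D3(BJ)/def2-SVP in the gas phase. The series closes with a reaction energy of 4.3 kcal/mol in electronic energy between the separate, relaxed molecules of the two sides at M06-2X/6-31G(d)//B3LYP-D3(BJ)/def2-SVP in the gas phase. Outside that comparison, ωB97M-V/def2-TZVP, which benchmarks usually find more accurate, gives this step a barrier of 38.1 kcal/mol and a reaction energy of -0.2 kcal/mol on the same geometries.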